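Which groups sit at the reacting atoms of `O=[C:2]=[CH:6]/[CH:7]=[CH:9]\[CH:5]=[CH:4]/C(F)(F)F>>O=[C:2]1[CH:6]=[CH:7][CH:9]=[CH:5][C@@H:4]1C(F)(F)F`, and which bonds change? As drawn, from left to right, this step is a six-electron ring closure of a dienylketene to a cyclohexa-2,4-dienone. C2 is the central carbon of the ketene group: it carries the oxygen, bears no hydrogen and is double-bonded to C6. C4 stands at the other end of the chain, bears one hydrogen and the trifluoromethyl group, and is double-bonded to C5. Between these two ends lie C6, C7, C9 and C5, each with one hydrogen; C7-C9 is drawn double, while C6-C7 and C9-C5 are drawn single. C2-C4 is the new bond, and it closes a six-membered carbon ring. C2-C6 drops to a single bond. C7-C9 drops to a single bond. C5-C4 drops to a single bond. C6-C7 rises to a double bond. C9-C5 rises to a double bond. In the product, C2 is the ring carbonyl carbon, flanked by C6 and C4. C4 has four different neighbours, namely hydrogen, the trifluoromethyl group, C2 and C5, and is drawn as a stereocentre. The level is B3LYP-D3(BJ)/def2-SVP throughout, and the kind of energy is electronic; barriers are heights above the minimum at the reactant end of the path; no structure was relaxed in a solvent model: each such model acts on the gas-phase geometries as they are. In the gas phase this step's barrier is 12.4 kcal/mol; in a conductor-like polarizable continuum model of toluene it is 12.3 kcal/mol, a shift of -0.1 kcal/mol with the change of medium. Across the 67 steps counted in this class, the shifts centre on a median of -0.2 kcal/mol, with eight of ten inside -0.3 kcal/mol to -0.1 kcal/mol; this step belongs to those counted and lies at the upper edge of that span. When a further step of the class is taken up, to get the barrier in the conductor-like model of toluene, take 0.2 kcal/mol off the one in the gas phase, plus or minus 0.1 kcal/mol, the farthest that the span runs from its median; what the margin covers is the shift's spread among the counted steps, not a model's error. Taking this step as the case, 12.4 kcal/mol less 0.2 kcal/mol is 12.2 kcal/mol; in the conductor-like model of toluene the calculation finds 12.3 kcal/mol; the gap, 0.1 kcal/mol, lies inside the margin; with nothing taken off the gap would be the same, 0.1 kcal/mol.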